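I take the drawing first: `[CH2:1]=[NH+:7][CH2-:2].FC[C:9]#[CH:8]>>FC[C:9]1=[CH:8][CH2:1][NH:7][CH2:2]1`. The forecaster thought of a strong dipole with a high-lying occupied orbital. As drawn, from left to right, this step is a 1,3-dipolar cycloaddition of an azomethine ylide to an alkyne. Partner A is `[CH2:1]=[NH+:7][CH2-:2]`, which bears C1, C2 and N7, and partner B is `[CH:8]#[C:9]CF`, which bears C8 and C9.

I read the structures before anything else. Partner A is a chain of three heavy atoms: C1, N7 and C2. C1 is drawn double to N7, and C2 is drawn single to N7. There is a formal plus on N7 and a formal minus on C2. Partner B has a triple bond between C8 and C9. C8 carries a hydrogen. C9 carries the fluoromethyl group. Two bonds form: C1-C8 and C2-C9. A five-membered ring closes, with N7 in it. In the drawn product, C8 and C9 are joined by a double bond, C1-N7 has dropped to a single bond, and the formal charges are gone. That much I can commit to from the drawing alone.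

Now I follow the forecaster, one step at a time. The forecaster reasoned that the ylide would push electrons into the empty orbital of the alkyne. It reasoned that the two alkyne carbons would have to bend away from linearity. The forecaster judged that this bending would be the main cost of the climb. It expected the fluoromethyl group to lower the empty orbital slightly, and that would help. The forecaster guessed a number for the barrier above the complex of the two partners.

The shape of the saddle point comes next in that reasoning. The forecaster reasoned that the fluoromethyl group would polarize the triple bond. It expected C8 to be the better electrophilic site. It expected C1 to come closer to C8 than C2 would come to C9. The forecaster guessed a length for each forming bond. The forecaster concluded that a strongly exergonic step with so reactive a dipole should pass an early transition state. Both forming bonds should still be long there.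

That is everything the structures were asked to give. I turn to the calculation, item by item. The path has a single stage.

I take C1-C8 now. The optimised saddle point has C1-C8 measuring 2.52 Å at the transition state. The forecast of 2.25 Å for C1-C8 came out 0.27 Å too short.

The other forming bond is my next item. The same structure has C2-C9 measuring 2.59 Å. The forecast of 2.45 Å for C2-C9 came out 0.14 Å too short, which counts as a hit. C2-C9 at the transition state, 2.59 Å, is longer than C1-C8, 2.52 Å.

I want a yardstick for those two distances. For scale, the finished ring has C1-C8 measuring 1.51 Å at the product end of the path and C2-C9 measuring 1.52 Å.

How far have the bonds come? I need a measure for that. By bond order is meant the Wiberg bond order in the IAO basis, by charge the IAO charge, at B3LYP-D3(BJ)/def2-SVP. The saddle point carries a C1-C8 bond order of 0.20 at the transition state and a C2-C9 bond order of 0.16. C1-C8 has covered 16% of the way to its product bond order, and C2-C9 has covered 13% of the way to its product bond order. The two forming bonds have made 14% of their change in bond order on average. At the transition state, C1-C8 and C2-C9 are about equally far along, with a synchronicity of 0.92 at the transition state. The blind forecast that the transition state would be early holds: the transition state is early.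

Three bonds inside the partners deserve a look as well. The saddle point has a C1-N7 bond order of 1.38 at the transition state, a C8-C9 bond order of 2.67 and an N7-C2 bond order of 1.36.

Charge is my next question. Does any pass between the partners? Partner A has given up 0.13 e of charge at the transition state, and partner B has taken up 0.13 e of charge at the transition state.

Then the frontier orbitals. The gap from the HOMO of partner A to the LUMO of partner B at B3LYP-D3(BJ)/def2-SVP, 4.5 eV, is smaller than the gap from the HOMO of partner B to the LUMO of partner A at B3LYP-D3(BJ)/def2-SVP, 7.9 eV.

Energy remains, and I need the convention before any value. The level is ωB97M-V/def2-TZVP//B3LYP-D3(BJ)/def2-SVP in the gas phase, the energies are given in free energy (harmonic, 1 atm) and a barrier is counted from the complex of the two partners, unless something else is named. I go to the end of the path and write down a reaction energy of -78.2 kcal/mol at ωB97M-V/def2-TZVP//B3LYP-D3(BJ)/def2-SVP in the gas phase, in free energy (harmonic, 1 atm), between the minima at the two ends of the path.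

What does a continuum medium do to the climb? Going from the gas phase to the SMD (solvation model based on density) continuum model of acetonitrile at B3LYP-D3(BJ)/def2-SVP, in electronic energy, moves the barrier, counted from the separated molecules, by 0.0 kcal/mol: the two values count as about the same. Going from the gas phase to the SMD (solvation model based on density) continuum model of toluene at B3LYP-D3(BJ)/def2-SVP, in electronic energy, moves the barrier, counted from the separated molecules, by 0.1 kcal/mol: the two values count as about the same.

I go back to the climb from the complex, across the levels. Keeping the structures of the saddle point and of the minima on both sides as B3LYP-D3(BJ)/def2-SVP gave them, the barrier in free energy (harmonic, 1 atm) above the complex of the two partners in the gas phase is 3.6 kcal/mol at B3LYP-D3(BJ)/def2-SVP, 2.6 kcal/mol at B3LYP-D3(BJ)/6-31G(d), 3.4 kcal/mol at M06-2X/6-31G(d), 4.6 kcal/mol at ωB97X-D/6-311+G(d,p) and 4.2 kcal/mol at ωB97M-V/def2-TZVP. The blind forecast of 11.0 kcal/mol for the barrier in free energy (harmonic, 1 atm) above the complex of the two partners at ωB97M-V/def2-TZVP//B3LYP-D3(BJ)/def2-SVP in the gas phase came out 6.8 kcal/mol too high.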